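The forecaster thought that this ring would lose sulfur dioxide in one motion. The ring in question is `C[C:7]1=[C:9](Br)[CH2:8][S:1](=O)(=O)[CH2:6]1`, and it has five members. What does the drawing settle before anything is computed? S1 carries two oxygens and is bonded to the two methylene carbons, C6 and C8. C7 carries a methyl group, C9 carries a bromine, and a double bond joins C7 and C9. The products are the diene `[CH2:6]=[C:7](C)[C:9](=[CH2:8])Br` and sulfur dioxide, `O=[S:1]=O`. Reading the two sides against each other, C8-S1 breaks and C6-S1 breaks. C8-C9 rises to a double bond, C7-C6 rises to a double bond, and C9-C7 drops to a single bond.

What would somebody conclude who has only these structures? The forecaster mistakenly reasoned that the electron pairs of the two breaking bonds would flow into the new double bonds, when in fact one pair leaves with sulfur as its lone pair. It thought that two strong bonds to sulfur would have to stretch a good deal at the start. It argued that the gain of a very stable small molecule would pay this back only afterwards. The forecaster guessed a figure for the barrier from that balance of costs.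

The substituents gave it a second line of thought. The forecaster pictured the carbon framework as the electron donor and the departing sulfur dioxide as the acceptor. It thought that the methyl group on C7 would donate electrons. It reasoned that the bromine on C9 would withdraw inductively but could donate through its lone pairs. It concluded that the methyl-bearing side would be the better supplier of density and would lead. The forecaster expected C6-S1 to be stretched somewhat more than C8-S1 at the transition state. It guessed a length for each of the two bonds on that picture. The forecaster judged that the transition state would sit centrally between reactant and products.

Three questions now have to be answered in turn. How high is the saddle point, how long are the two bonds to sulfur there, and where does it stand between the two ends?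

Before any height can be quoted, the terms must be fixed: the level is ωB97M-V/def2-TZVP//B3LYP-D3(BJ)/def2-SVP in the gas phase and the energies are given in electronic energy, unless something else is named; a barrier is counted from the reactant at its lowest located minimum. The overall balance of the step is a reaction energy in electronic energy between the separate, relaxed molecules of the two sides at ωB97M-V/def2-TZVP//B3LYP-D3(BJ)/def2-SVP in the gas phase that comes to 19.5 kcal/mol. For the saddle point itself, the calculation gives a barrier of 35.8 kcal/mol in electronic energy above the reactant at its lowest located minimum at ωB97M-V/def2-TZVP//B3LYP-D3(BJ)/def2-SVP in the gas phase. The blind forecast of 36.0 kcal/mol for the barrier in electronic energy above the reactant at its lowest located minimum at ωB97M-V/def2-TZVP//B3LYP-D3(BJ)/def2-SVP in the gas phase came out 0.2 kcal/mol too high, which counts as a hit.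

What about the distances? Take C8-S1, the bond beside the bromine-bearing carbon. The calculation has C8-S1 at 1.84 Å at the reactant end of the path and C8-S1 at 2.23 Å at the transition state. The forecast of 2.30 Å for C8-S1 came out 0.07 Å too long, which counts as a hit.

Now C6-S1, the bond beside the methyl-bearing carbon. The optimised structures carry C6-S1 at 1.83 Å at the reactant end of the path and C6-S1 at 2.40 Å at the transition state. The forecast of 2.42 Å for C6-S1 came out 0.02 Å too long, which counts as a hit.

How do the two distances compare at the saddle point? C6-S1 at the transition state, 2.40 Å, is longer than C8-S1, 2.23 Å.

A distance is one measure of a bond, and a sceptic asks for a second one, which needs its terms fixed: charges are IAO charges and bond orders are Wiberg bond orders in the IAO basis, at B3LYP-D3(BJ)/def2-SVP. For the bonds to sulfur, the saddle point has a C8-S1 bond order of 0.39 at the transition state and a C6-S1 bond order of 0.30. What of the three carbon-carbon bonds of the chain? The same structure has a C8-C9 bond order of 1.35, a C7-C6 bond order of 1.40 and a C9-C7 bond order of 1.41.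

Each atom's charge has to be read against its own starting value. Sulfur shows a charge of 1.92 e on S1 at the reactant end of the path and a charge of 1.52 e on S1 at the transition state. Its neighbour on the bromine side shows a charge of -0.44 e on C8 at the reactant end of the path and a charge of -0.35 e on C8 at the transition state. Its neighbour on the methyl side shows a charge of -0.44 e on C6 at the reactant end of the path and a charge of -0.31 e on C6 at the transition state.

How far have the breaking bonds come? C8-S1 stands at 50% of its change in bond order, and C6-S1 stands at 60% of its change in bond order. On average the two breaking bonds stand at 55% of their change in bond order. Is there a stop anywhere on the way from one end to the other? Along the path the bonds change in one stage. As for where the saddle point sits between the two ends, the blind forecast that the transition state would be central holds: the saddle point is central.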